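Student: When someone quotes the barrier for this cycloaddition, which number do they mean?

Start with the molecules as drawn. In `COc1ccc(/[CH:5]=[N+:4](/C)[O-:8])cc1` the carbon C5 carries a hydrogen and a para-methoxyphenyl ring, N4 carries a methyl group and the positive formal charge, and O8 carries the negative one. In `C1[CH:2]=[CH:9]1` the atoms C2 and C9 are the doubly bonded pair of a three-membered ring, bridged by one methylene group. C5-C2 forms and O8-C9 forms, giving `COc1ccc([C@@H:5]2[N:4](C)[O:8][C@@H:9]3C[C@H:2]23)cc1`. At the transition state the reacting atoms form a ring of five atoms, in the exo shape.

Now the view from the structures alone. The forecaster reasoned that the small ring's orbitals would suit the dipole in both directions. It reasoned that the ring carbons would rehybridise readily, so that reaching the saddle point should cost little distortion. The barrier was expected to lie below that of an ordinary alkene with the same kind of dipole. For the reaction energy, the forecaster argued that trading two pi bonds for two sigma bonds would release energy, and that relief in the small ring should add to it. It thought that the lost conjugation with the aryl ring would trim the gain.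

An energy needs a convention: the level is ωB97M-V/def2-TZVP//B3LYP-D3(BJ)/def2-SVP in the gas phase and the energies are given in electronic energy, unless something else is named; a barrier is counted from the separated molecules. For this saddle point the calculation gives a 9.5 kcal/mol barrier in electronic energy above the separated molecules at ωB97M-V/def2-TZVP//B3LYP-D3(BJ)/def2-SVP in the gas phase. On the height of the climb, the blind forecast of 8.0 kcal/mol for the barrier in electronic energy above the separated molecules at ωB97M-V/def2-TZVP//B3LYP-D3(BJ)/def2-SVP in the gas phase came out 1.5 kcal/mol too low, which counts as a hit. The product side comes out as a -54.5 kcal/mol reaction energy in electronic energy between the separate, relaxed molecules of the two sides at ωB97M-V/def2-TZVP//B3LYP-D3(BJ)/def2-SVP in the gas phase. The blind forecast of -48.0 kcal/mol for the reaction energy in electronic energy between the separate, relaxed molecules of the two sides at ωB97M-V/def2-TZVP//B3LYP-D3(BJ)/def2-SVP in the gas phase came out 6.5 kcal/mol too high.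

The same geometries can be re-evaluated with other functionals: the barrier in electronic energy above the separated molecules in the gas phase, always with the saddle point and the minima on both sides as optimised at B3LYP-D3(BJ)/def2-SVP, comes to 4.8 kcal/mol at B3LYP-D3(BJ)/def2-SVP, 8.1 kcal/mol at PBE0-D3(BJ)/def2-TZVP, 11.6 kcal/mol at ωB97X-D/def2-TZVP and 9.5 kcal/mol at ωB97M-V/def2-TZVP. Against the geometry's own level, going from B3LYP-D3(BJ)/def2-SVP to PBE0-D3(BJ)/def2-TZVP//B3LYP-D3(BJ)/def2-SVP, in electronic energy in the gas phase, raises the barrier, counted from the separated molecules, by 3.3 kcal/mol. Likewise, going from B3LYP-D3(BJ)/def2-SVP to ωB97X-D/def2-TZVP//B3LYP-D3(BJ)/def2-SVP, in electronic energy in the gas phase, raises the barrier, counted from the separated molecules, by 6.8 kcal/mol. Then the medium: going from the gas phase to a conductor-like polarizable continuum model of toluene at B3LYP-D3(BJ)/def2-SVP, in electronic energy, raises the barrier, counted from the separated molecules, by 1.2 kcal/mol. Finally, going from the gas phase to a conductor-like polarizable continuum model of acetonitrile at B3LYP-D3(BJ)/def2-SVP, in electronic energy, raises the barrier, counted from the separated molecules, by 2.0 kcal/mol.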